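The bonds that have to be made and broken can be read off the drawing: `C1CC1[N+:6](=[CH2:1])[O-:3].O=C[CH:4]=[CH2:2]>>O=C[C@@H:4]1[O:3][N:6](C2CC2)[CH2:1][CH2:2]1`. C1-C2 forms between the methylene carbon on N6 and the methylene end of the alkene. O3-C4 forms between the oxygen on N6 and the alkene carbon that bears the formyl group. No bond comes apart in the drawing. C1-N6 drops to a single bond, and C2-C4 drops to a single bond. The cyclopropyl group stays on N6, the formyl group stays on C4, and the five atoms C1, C2, C4, O3 and N6 end up in one ring.

As drawn, from left to right, this step is a 1,3-dipolar cycloaddition of a nitrone to an alkene.

The calculation located the saddle point and the minima on both sides at B3LYP-D3(BJ)/def2-SVP in the gas phase. At that saddle point the reacting atoms form a ring of five atoms, in an exo arrangement, with the formyl carbonyl group s-cis to the reacting C2-C4 double bond. Every other level here is a single point on those optimised structures.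

As a synthetic chemist reading this, I have two plain questions. How high is the barrier to this step? And how far does that number differ from one level to another?

Energies are given in electronic energy at B3LYP-D3(BJ)/def2-SVP in the gas phase and a barrier is counted from the separated molecules, unless something else is named. What does the dispersion term do to the barrier? At B3LYP-D3(BJ)/def2-SVP, in electronic energy, the D3(BJ) dispersion term lowers the barrier, counted from the separated molecules, by 6.5 kcal/mol. And what does a change of both functional and basis set do? With B3LYP-D3(BJ)/def2-SVP as the reference, M06-2X/6-31G(d)//B3LYP-D3(BJ)/def2-SVP gives a barrier, counted from the separated molecules, that is 2.5 kcal/mol higher, in electronic energy in the gas phase.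

How high, then, are the barriers themselves, level by level? One set of structures, the saddle point and the minima on both sides as optimised at B3LYP-D3(BJ)/def2-SVP, gives a barrier in electronic energy above the separated molecules in the gas phase of 1.5 kcal/mol at B3LYP-D3(BJ)/def2-SVP, 8.0 kcal/mol at B3LYP/def2-SVP and 4.0 kcal/mol at M06-2X/6-31G(d).

There is a second place to count from, the complex of the two partners, which is the minimum on the starting side of the saddle point. How high is the saddle point from there? Here the calculation has a barrier of 9.2 kcal/mol at B3LYP-D3(BJ)/def2-SVP in the gas phase, in electronic energy, above the complex of the two partners. Counted from the complex of the two partners the barrier in electronic energy at B3LYP-D3(BJ)/def2-SVP in the gas phase is 7.7 kcal/mol higher than counted from the separated molecules. Keep basis-set superposition in mind: with a double-zeta basis, partners that sit close use each other's basis functions, so the complex and the saddle point both come out a few kcal/mol too low relative to the separated molecules.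

Now the other end of the step, the finished ring. How far below the two starting molecules does it lie at each level? The optimised structures give a -28.7 kcal/mol reaction energy at B3LYP-D3(BJ)/def2-SVP in the gas phase, in electronic energy, between the separate, relaxed molecules of the two sides. Next comes a -22.6 kcal/mol reaction energy at B3LYP/def2-SVP//B3LYP-D3(BJ)/def2-SVP in the gas phase, in electronic energy, between the separate, relaxed molecules of the two sides. Then comes a -39.1 kcal/mol reaction energy at M06-2X/6-31G(d)//B3LYP-D3(BJ)/def2-SVP in the gas phase, in electronic energy, between the separate, relaxed molecules of the two sides. Outside that comparison, ωB97M-V/def2-TZVP, which benchmarks usually find more accurate, gives this step a barrier of 8.3 kcal/mol above the separated molecules and a reaction energy of -33.3 kcal/mol on the same geometries.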